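What sits on the reacting atoms? The step is drawn as `CC(C)O[C:5](=[O:6])[CH:9]=[C:2]=[O:4].C[C:8](C(F)F)=[O:1]>>CC(C)O[C:5]1=[CH:9][C:2](=[O:4])[O:1][C@@:8](C)(C(F)F)[O:6]1`. C5 carries the isopropoxy group and the carbonyl oxygen O6. Its neighbour C9 bears one hydrogen and is joined to C2, the central ketene carbon, which carries O4. In the ketone, C8 bears a methyl group, a difluoromethyl group and the carbonyl oxygen O1. Two bonds form, O6-C8 and C2-O1. In the same step O6-C5, C9-C2 and C8-O1 drop to single bonds, and C5-C9 rises to a double bond. The product `CC(C)OC1=CC(=O)O[C@@](C)(C(F)F)O1` holds a six-membered ring.

The step drawn here, read from left to right, is a [4+2] cycloaddition of an alpha-oxoketene with a carbonyl compound to a 1,3-dioxin-4-one.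

What could one foresee from the drawing alone? The forecaster reasoned that C2 would be strongly electrophilic between its two cumulated double bonds. It judged that O1 would be the natural nucleophile, so C2-O1 should change first. The difluoromethyl group should make C8 more electrophilic, but the forecaster thought the ester oxygen O6 a poor donor, so O6-C8 should close later. The same group should dampen the nucleophilicity of O1 and raise the barrier somewhat. The forecaster argued that the ketene would still react readily with the carbonyl partner. The forecaster pictured the transition state midway between complex and product. It also pictured one saddle and no intermediate, so the path should run in one stage.

All of that needs testing against numbers, and numbers need a convention: the level is B3LYP-D3(BJ)/def2-SVP in the gas phase and the energies are given in electronic energy, unless something else is named; a barrier is counted from the complex of the two partners. Bond orders are Wiberg bond orders in the IAO basis.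

Where do O6 and C8 stand, and C2 and O1, at the first point worth checking? 1% into the stretch of the path in which the bonds change, the electronic energy at B3LYP-D3(BJ)/def2-SVP in the gas phase stands at 4.3 kcal/mol above the complex of the two partners; O6-C8 is 2.41 Å long (bond order 0.05), C2-O1 is 2.44 Å long (0.06).

How high is the pass that O6-C8 and C2-O1 have to cross? The climb comes out as a 7.4 kcal/mol barrier in electronic energy above the complex of the two partners at B3LYP-D3(BJ)/def2-SVP in the gas phase. Beside it stands an 11.4 kcal/mol barrier in electronic energy above the complex of the two partners at ωB97M-V/def2-TZVP//B3LYP-D3(BJ)/def2-SVP in the gas phase. The blind forecast of 19.0 kcal/mol for the barrier in electronic energy above the complex of the two partners at B3LYP-D3(BJ)/def2-SVP in the gas phase lies 11.6 kcal/mol over the calculated value.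

Where does the transition state lie? The transition state lies at 51% of the stretch of the path in which the bonds change. The blind forecast that the transition state would be central does not hold: judged by how far the bond changes have come, the transition state is early.

Do C2-O1 and O6-C8 change one after the other? The forecast that C2-O1 would change before O6-C8 along the path has the numbers leaning for it: the two bonds start about level and C2-O1 is ahead past the saddle, though not by enough on every measure for a firm call.

And how many stages are there, if one insists on counting? The forecast that the path would run in one stage holds: along the path the bonds change in one stage.

What do O6-C8 and C2-O1 look like once the saddle is past? 74% into the stretch of the path in which the bonds change, the electronic energy at B3LYP-D3(BJ)/def2-SVP in the gas phase stands at 3.5 kcal/mol above the complex of the two partners; O6-C8 is 1.82 Å long (bond order 0.50), C2-O1 is 1.63 Å long (0.62).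

At 74% of that stretch the path is not yet at its end: the energy there lies 16.7 kcal/mol above the minimum at the product end of the path. The step as a whole has a reaction energy of -13.2 kcal/mol in electronic energy between the minima at the two ends of the path at B3LYP-D3(BJ)/def2-SVP in the gas phase.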